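The forecaster thought first of a methyl group being handed across the molecule. The starting material is `[H]/N=[C:7](/[NH:2]C)[O:9][C:5](=C)[CH3:8]`, and the product is drawn as `[H]/N=[C:7](\[O:9][C-:5]=C)[NH+:2](C)[CH3:8]`. Read off the structures, the methyl carbon C8 begins on the vinylic carbon C5 and ends on the nitrogen N2. C8-C5 breaks and C8-N2 forms. Between C5 and N2 lie the oxygen O9 and the carbon C7, so the reacting atoms C8, C5, O9, C7 and N2 close a ring of five atoms as the methyl group crosses. In the product as drawn, C5 bears a formal negative charge and N2, now with four substituents, a formal positive one.

The forecaster reasoned that the methyl group would leave like a cation, with the electron pair of the old bond staying on C5 and the lone pair of N2 taking up the newcomer. It reasoned that the oxygen next to C5 would give the new carbanion only weak support, and that the separated charges would be poorly compensated with no medium around them. The forecaster concluded that the step should cost a great deal of energy overall, and that its barrier should stand above those of ordinary one-step rearrangements. It argued further that a methyl carbon should bridge two centres reluctantly. Because the product was expected to lie so high, the forecaster thought that the transition state would look like the product. The old bond to C5 was expected to be stretched a long way, while the new bond to N2 was expected to be closer to made, though still long for a bond between carbon and nitrogen.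

Now to what the calculation gives, geometry first. At the saddle point the methyl carbon hangs between its two partners, with C8-N2 at 1.94 Å and C8-C5 at 2.39 Å at the transition state. For scale, the calculation gives C8-C5 measuring 1.50 Å at the reactant end of the path, and for the new bond it gives C8-N2 measuring 1.50 Å at the product end of the path. The saddle point has a single imaginary frequency of 606i cm-1, and the path runs in one stage.

How far have the bonds changed at that point? A word on terms: by bond order is meant the Wiberg bond order in the IAO basis, by charge the IAO charge, at B3LYP-D3(BJ)/def2-SVP. The calculation gives a bond order of 0.50 for C8-N2 at the transition state and a bond order of 0.41 for C8-C5. Counted as progress, on average the two forming and breaking bonds stand at 58% of their change in bond order. The charges speak to the idea of a pair left on C5. The calculation gives a charge of 0.21 e on C5 at the reactant end of the path, and then a charge of -0.15 e on C5 at the transition state. For the nitrogen it gives a charge of -0.35 e on N2 at the reactant end of the path, and then a charge of -0.19 e on N2 at the transition state.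

Next the cost. On conventions: what follows is electronic energy at ωB97M-V/def2-TZVP on geometries from B3LYP-D3(BJ)/def2-SVP in the gas phase wherever nothing else is named, with each barrier counted from the minimum at the reactant end of the path. The calculation gives a 112.6 kcal/mol barrier in electronic energy above the minimum at the reactant end of the path at ωB97M-V/def2-TZVP//B3LYP-D3(BJ)/def2-SVP in the gas phase. For the step as a whole it gives a reaction energy of 76.9 kcal/mol in electronic energy between the minima at the two ends of the path at ωB97M-V/def2-TZVP//B3LYP-D3(BJ)/def2-SVP in the gas phase.

That leaves the forecast to be taken item by item. On the height of the climb: the blind forecast of 78.0 kcal/mol for the barrier in electronic energy above the minimum at the reactant end of the path at ωB97M-V/def2-TZVP//B3LYP-D3(BJ)/def2-SVP in the gas phase came out 34.6 kcal/mol too low. On the new bond to nitrogen: the blind forecast of 2.05 Å for C8-N2 at the transition state came out 0.11 Å too long, which counts as a hit. On the old bond to carbon: the forecast of 2.25 Å for C8-C5 came out 0.14 Å too short, which counts as a hit. On the place of the saddle point along the path: the blind forecast that the transition state would be late does not hold: this is a central transition state.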